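`CC(C)CC(C)(C)[S@H+:7][SiH2-:3]>>CC(C)CC(C)(C)[S:7][SiH3:3]`

`CC(C)(c1ccc(Br)cc1)[S@H+:7][SiH2-:3]>>CC(C)(c1ccc(Br)cc1)[S:7][SiH3:3]`

Taken from left to right as drawn, each of the two reactions is a shift of a hydrogen from sulfur to silicon in the Lewis adduct of a silylene with a single thiol molecule, the second half of the insertion into the S-H bond, computed in the gas phase.

What stays the same in both reactions is the reacting core of three named atoms: S7, Si3 and H7. On the left-hand side of the isobutyl member and of the 4-bromophenyl member alike, S7 bears a formal positive charge and is bonded to H7, to Si3 and to a tertiary carbon, while Si3 bears a formal negative charge and two unnamed hydrogens. On the right-hand side both formal charges are gone: S7 has two bonds, to that carbon and to Si3, and Si3 bears three hydrogens. The Si3-H7 bond forms, a bond the left-hand side does not have, and the S7-H7 bond is lost. The one group that is changed stands on the tertiary carbon: an isobutyl group in the isobutyl member, a 4-bromophenyl group in the 4-bromophenyl member. On each side of both reactions, that group sits further off from the atoms whose bonds change, not on S7 but on a neighbour of it, with the tertiary carbon between it and S7.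

Reactants and products keep the structures optimised at B3LYP-D3(BJ)/def2-SVP, at whichever level their energy is computed; lower means further towards the negative; at 1.0 kcal/mol or less apart, two reaction energies are too close to call; neither the kind of energy nor the medium changes: each number is an electronic reaction energy in the gas phase; a reaction energy is, for both members, the difference between the reactant and the product, each at its lowest located minimum, left-hand side subtracted from right-hand side.

The isobutyl member's reaction energy at B3LYP/def2-SVP amounts to -41.7 kcal/mol, the 4-bromophenyl member's to -41.7 kcal/mol: to the tenth the two values agree, too close to call.

At B3LYP-D3(BJ)/def2-SVP, -40.9 kcal/mol is computed as the reaction energy of the isobutyl member, -42.7 kcal/mol as that of the 4-bromophenyl member: the 4-bromophenyl member is lower in reaction energy by 1.8 kcal/mol.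

The difference, the 4-bromophenyl member's reaction energy less the isobutyl member's, is itself a reaction energy: that of a formal exchange, the 4-bromophenyl member's reaction run forwards and the isobutyl member's run backwards.

As the level changes, the isobutyl member's reaction energy shifts by +0.8 kcal/mol, the 4-bromophenyl member's by -1.0 kcal/mol; the difference reads 0.0 kcal/mol at B3LYP/def2-SVP and -1.8 kcal/mol at B3LYP-D3(BJ)/def2-SVP and so changes by 1.8 kcal/mol.

The count for this class covers 123 pairs built from 117 reactions: signs aside, the median is 0.8 kcal/mol for a reaction energy's shift and 1.1 kcal/mol for a difference's change, and 2.2 kcal/mol bounds the change in eight pairs out of ten; a lower member is named at B3LYP/def2-SVP in 53 pairs; at B3LYP-D3(BJ)/def2-SVP that member stays lower in 26, gives way in 5, and the call is too close in 22; this pair was itself counted for the class.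

If a further pair from the class is to be judged, estimate the difference at B3LYP-D3(BJ)/def2-SVP by the one at B3LYP/def2-SVP; eight times out of ten the two lie within 2.2 kcal/mol; of the 53 ranked pairs the ranking survives in 26; for a single reaction energy the median shift, 0.8 kcal/mol, is not above the 1.1 kcal/mol by which a difference changes; the counts compare one setting with the other and give no verdict on either level.

This pair: a change of 1.8 kcal/mol in the difference, within the 2.2 kcal/mol that covers eight pairs in ten; and a ranking is possible at B3LYP-D3(BJ)/def2-SVP (the 4-bromophenyl member lower) but not at B3LYP/def2-SVP.

How often such an estimate holds was counted on some computed cases of the class; for further cases it may hold less often.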